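Let us read this one off the drawing, and you can follow with your pencil. The molecule is `O=C1CC=C(C(F)F)CO1`, a ring of six atoms. With the labels it is `O=[C:9]1[CH2:2][CH:7]=[C:8](C(F)F)[CH2:5][O:6]1`. Walk round it. C9 carries the carbonyl oxygen and is bonded to the ring oxygen O6, and these make up the ester group. O6 is bonded to the methylene carbon C5. C5 is bonded to C8, which bears the difluoromethyl group. C8 is doubly bonded to C7. C7 is bonded to a second methylene carbon, C2, and C2 is bonded to C9, which brings you back to where you began.

What happens to this ring? The whole reaction is `O=[C:9]1[CH2:2][CH:7]=[C:8](C(F)F)[CH2:5][O:6]1>>O=[C:9]=[O:6].FC(F)[C:8]([CH:7]=[CH2:2])=[CH2:5]`. Carbon dioxide, `O=[C:9]=[O:6]`, takes away C9, O6 and the carbonyl oxygen. What remains is the diene `[CH2:2]=[CH:7][C:8](=[CH2:5])C(F)F`, with C2 and C5 as its two methylene ends and the difluoromethyl group still on C8.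

Now list the bonds, as you always should. Two ring bonds break, C2-C9 and C5-O6. C2-C7 rises to a double bond, and so does C8-C5. O6-C9 rises to a double bond as well. C7-C8 drops to a single bond.

That leaves three things open. Where on the path does the transition state lie? How high is it? And do the two ring bonds break together or one after the other?

Before we walk the path, a word on the numbers. Barriers are counted from the minimum at the reactant end of the path; unless something else is named they are given in electronic energy, in the gas phase, at B3LYP-D3(BJ)/def2-SVP. The charges are IAO charges and the bond orders are of Wiberg's kind, in the IAO basis.

Put your eye on the two ring bonds that have to break, and note the energy beside them. 2% into the stretch of the path in which the bonds change, the electronic energy at B3LYP-D3(BJ)/def2-SVP in the gas phase stands at 11.8 kcal/mol above the minimum at the reactant end of the path; C2-C9 is 1.53 Å long (bond order 0.94), C5-O6 is 1.59 Å long (0.86).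

Next, go to the top of the path. Where is it? The transition state comes at 51% of the stretch of the path in which the bonds change, and judged by how far the bond changes have come, the transition state is central. How high is it? In the calculation, the climb to that point comes out as a barrier of 41.4 kcal/mol in electronic energy above the minimum at the reactant end of the path at B3LYP-D3(BJ)/def2-SVP in the gas phase. Beside it stands a barrier of 46.5 kcal/mol in electronic energy above the minimum at the reactant end of the path at ωB97M-V/def2-TZVP//B3LYP-D3(BJ)/def2-SVP in the gas phase.

Which of the two ring bonds has moved on at the top? C5-O6 is further along than C2-C9 at the transition state.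

Now carry on towards the products. The same two ring bonds are still the ones to watch, now with the carbon dioxide and the diene coming apart. 76% into the stretch of the path in which the bonds change, the electronic energy at B3LYP-D3(BJ)/def2-SVP in the gas phase stands at 31.4 kcal/mol above the minimum at the reactant end of the path; C2-C9 is 2.11 Å long (bond order 0.22), C5-O6 is 2.31 Å long (0.08).

Finally, take the whole path and return to the question of sequence. Does it come in stages? Along the path the bonds change in one stage. And how do the two ring bonds stand to each other over that stretch? Along the path C2-C9 lags behind C5-O6.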